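Take the drawing first: `O=C(/C=C/c1ccc(O)cc1)O[C@@H]1C[C@](OC[C:1]#[CH:2])(C(=O)O)C[C@@H](O)[C@H]1O.C1CCC([N:6]=[N+:3]=[N-:4])CC1>>O=C(/C=C/c1ccc(O)cc1)O[C@@H]1C[C@](OC[c:1]2[cH:2][n:6](C3CCCCC3)[n:3][n:4]2)(C(=O)O)C[C@@H](O)[C@H]1O`. In kind, the step is a cycloaddition of an azide to a terminal alkyne that gives the 1,4-triazole. On the left sits the substrate, a six-membered carbon ring that carries a carboxylic acid, two hydroxyl groups and an ester with a phenol at its far end. The ring carbon that holds the acid also holds an ether oxygen. That oxygen is joined to a methylene, and the methylene to C1 of the terminal alkyne. C2 is the end carbon of the alkyne and bears the hydrogen. The other molecule is the cyclohexyl azide: N6 is bonded to the cyclohexyl ring, N3 is the middle nitrogen and N4 is the outer one. On the right, C2-N6 and C1-N4 are new bonds, so the azide and the alkyne are joined at both ends. The product holds one new five-membered ring, made of two carbons and three nitrogens, and the other groups stand as drawn.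

How high is the climb, and how long are the new bonds at the transition state? The forecaster had the drawings, the changing bonds, the method and what was asked, and no number. The forecaster judged the alkyne to be unactivated. The forecaster reasoned that the ether methylene beside it should withdraw only weakly and offer no conjugation. It thought of the cyclohexyl group as a plain alkyl donor. The forecaster expected the main cost to be the bending of azide and alkyne out of line before bonding repaid it. It concluded that the barrier should sit close to that of a simple alkyl azide with an unactivated alkyne. For the transition state, the forecaster reasoned that C2 should approach N6 closely with only hydrogen on it. It expected the chain on C1 to keep that carbon slightly farther from N4. The forecaster concluded that C2-N6 should be the slightly shorter of the two forming bonds.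

Now the calculation. Both geometries and energies were taken from OrbMol v2, a neural network potential. The potential approximates ωB97M-V with def2-TZVPD. Energies and geometries both include a correction from a small network taught on similar steps at the potential's target DFT level. In this account, gas-phase electronic energy is meant, measured from the complex of the two partners. For this pair the calculation gives a 23.8 kcal/mol barrier. The blind guess of 23.0 kcal/mol for the barrier was 0.8 kcal/mol too low. The whole step carries a -69.3 kcal/mol reaction energy, from start to end of the path. The barrier is counted from one arrangement and conformer of the partners, and a lower one is not ruled out.

Next come the bonds themselves. GFN2-xTB supplied the Wiberg bond orders and the charges. In the alkyne part the saddle point shows a bond order of 2.59 for C2-C1 at the saddle point. In the azide part it shows a bond order of 1.47 for N6-N3 and a bond order of 2.08 for N3-N4. The two new links show a bond order of 0.27 for C2-N6 and a bond order of 0.26 for C1-N4.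

For scale, the finished ring has C2-N6 of length 1.35 Å in the path's last minimum and C1-N4 measuring 1.36 Å at the product end of the path. Back at the transition state, the optimised structure has a C2-N6 distance of 2.12 Å at the saddle. The forecast of 2.14 Å for C2-N6 ended up 0.02 Å too long. The same structure has C1-N4 at 2.16 Å at the saddle. The guess of 2.22 Å for C1-N4 turned out 0.06 Å too long.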